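What separates the endo path from the exo path when the diene `C=CC=C` joins the sulfone `C=C(C)S(C)(=O)=O`?

Both paths set out from these same two molecules and end in the same ring, `C[C@]1(S(C)(=O)=O)CC=CCC1`. What differs between them is the name of the path: the one is endo, the other exo. The labelled reaction, for both, is `[CH2:5]=[CH:3][CH:6]=[CH2:7].CS(=O)(=O)[C:1](C)=[CH2:2]>>CS(=O)(=O)[C@@:1]1(C)[CH2:7][CH:6]=[CH:3][CH2:5][CH2:2]1`.

The drawn bonds change in the same way on each path. C5-C2 forms between two methylene ends, one from each molecule. C7-C1 forms between the remaining methylene end of the diene and the carbon of the sulfone that carries the methyl group and the sulfonyl group. C3-C6, the link between the two double bonds of the diene, rises to a double bond. C5-C3 drops to a single bond. C6-C7 drops to a single bond. C2-C1 drops to a single bond. The diene brings four ring atoms, C5, C3, C6 and C7, and the sulfone brings two, C1 and C2. On both paths the reacting atoms form a ring of six atoms at the transition state. In the product, C1 bears the methyl group and the sulfonyl group, and C3-C6 is the double bond of the ring.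

With the bonds named, the fork leaves three questions open. How far have the two new bonds come at each transition state? How high is each barrier? How do the reaction energies of the two paths compare?

Start with the bonds. Bond orders are Wiberg bond orders in the IAO basis, at B3LYP-D3(BJ)/def2-SVP. Now take the structure at the top of each path. For its place on the path, the transition state is early in both paths. Set side by side, the two paths are about the same in the mean share of their change in bond order that the two forming bonds have made, the share of its change in bond order that C5-C2 has made, the share of its change in bond order that C7-C1 has made and the synchronicity, all at the transition state.

Next comes the energy of these two structures. The level is ωB97M-V/def2-TZVP//B3LYP-D3(BJ)/def2-SVP in the gas phase and the energies are given in electronic energy, unless something else is named; a barrier is counted from the separated molecules. Placed side by side, the barrier in electronic energy above the separated molecules at ωB97M-V/def2-TZVP//B3LYP-D3(BJ)/def2-SVP in the gas phase on the exo path, 17.6 kcal/mol, and that on the endo path, 18.2 kcal/mol, are about the same.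

The gap between the two barriers is the next thing to read. The barrier in electronic energy above the separated molecules at ωB97M-V/def2-TZVP//B3LYP-D3(BJ)/def2-SVP in the gas phase of the endo path and that of the exo path lie 0.6 kcal/mol apart, which counts as about the same. As the verdict on the fork, the exo path and the endo path lie too close to name a winner.

The third question concerns the two ends of the step, the starting molecules and the ring. Here, the reaction energy in electronic energy between the separate, relaxed molecules of the two sides at ωB97M-V/def2-TZVP//B3LYP-D3(BJ)/def2-SVP in the gas phase on the exo path, -48.9 kcal/mol, and that on the endo path, -48.9 kcal/mol, are about the same.

One pair of barriers remains, from the method that supplied the structures: the barrier in electronic energy above the separated molecules at B3LYP-D3(BJ)/def2-SVP in the gas phase on the exo path, 9.3 kcal/mol, and that on the endo path, 9.8 kcal/mol, are about the same.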